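The ring of `C[Si](C)(C)[C:4]1=[C:2](Cl)[CH2:6][N:1]=[N:3][CH2:7]1` carries two substituents, both on its carbon-carbon double bond: C4 bears a trimethylsilyl group and C2 bears a chlorine atom. The silicon atom is attached directly to C4, and the chlorine atom directly to C2. Each of these two alkene carbons has one further ring neighbour, a methylene carbon: C7 is bonded to C4, and C6 is bonded to C2. These methylene carbons carry two hydrogens each and no other substituent. The remaining two ring positions are the nitrogen atoms, with N1 bonded to C6 and N3 bonded to C7, and N1 and N3 are joined by a double bond. The six-membered ring runs C4, C2, C6, N1, N3, C7 and back to C4. The reaction as drawn is `C[Si](C)(C)[C:4]1=[C:2](Cl)[CH2:6][N:1]=[N:3][CH2:7]1>>C[Si](C)(C)[C:4]([C:2](Cl)=[CH2:6])=[CH2:7].[N:1]#[N:3]`. The step drawn here, read from left to right, is a retro-Diels-Alder loss of dinitrogen from a 3,6-dihydropyridazine to a diene. C6-N1 and C7-N3 break, so the ring opens on both sides of the nitrogen pair, and N3-N1, drawn double in the reactant, becomes the triple bond of dinitrogen, `N#N`. The carbon fragment leaves as `[CH2:6]=[C:2](Cl)[C:4](=[CH2:7])[Si](C)(C)C`: C6-C2 rises to a double bond, C4-C7 rises to a double bond, and C2-C4 drops to a single bond. C6 and C7 are now methylene ends, while the chlorine atom remains on C2 and the trimethylsilyl group on C4. The silicon-carbon bond at C4 and the carbon-chlorine bond at C2 are the same on both sides of the arrow, and no bond to hydrogen changes. Electronic energies in the gas phase, barriers from the reactant at its lowest located minimum; both levels on geometries from B3LYP-D3(BJ)/def2-SVP. From B3LYP-D3(BJ)/def2-SVP to B3LYP-D3(BJ)/def2-TZVP this step's barrier goes from 10.8 kcal/mol to 9.3 kcal/mol: by -1.5 kcal/mol. Over 326 steps of the class, computed alike, that change has a median of -1.7 kcal/mol; its middle eight tenths run from -2.0 kcal/mol to -1.2 kcal/mol: this step lies inside that span. What to allow for on a next step of this class computed alike: 0.5 kcal/mol around the barrier at B3LYP-D3(BJ)/def2-SVP with the class's median added, as in eight of ten or more of these steps. For this step too the sum came within the allowance: 9.1 kcal/mol, 0.2 kcal/mol from its barrier at B3LYP-D3(BJ)/def2-TZVP.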